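`c1ccc(/[CH:6]=[CH:8]\[CH2:5][SiH3:7])cc1`

As drawn, a phenyl ring sits on C6 and a silyl group sits on the methylene carbon C5, with C8 between them bearing one hydrogen: `c1ccc(/[CH:6]=[CH:8]\[CH2:5][SiH3:7])cc1>>c1ccc([C@H:6]([SiH3:7])[CH:8]=[CH2:5])cc1`. The step drawn here, read from left to right, is a 1,3-silyl shift of an allylsilane. In the reactant the three-carbon chain runs C6, C8, C5. C6 and C8 share the double bond, and each bears one hydrogen. That double bond is drawn with the phenyl ring and C5 on the same side. C5 is a saturated carbon with two hydrogens and Si7, and a single bond joins it to C8. Si7 carries three hydrogens, and C5 is its one carbon neighbour. One bond forms, one breaks and two change their order. The Si7-C5 bond breaks and a new bond, Si7-C6, forms, so the silyl group passes from one end of the three-carbon chain to the other. The C5-C8 bond rises to a double bond, and the C8-C6 bond drops to a single bond. The phenyl ring remains on C6, and none of its bonds stands among the changes. C8 remains the middle carbon of the chain, with its one hydrogen. Reactant and product are isomers, and no ring forms or opens. New in the product is the double bond between C8 and C5, which makes C5 a methylene end, and C6 is now a saturated stereocentre bearing hydrogen, the phenyl ring, Si7 and C8, drawn as a single enantiomer. Gas phase, electronic energies, barriers from the reactant at its lowest located minimum; the geometries come from B3LYP-D3(BJ)/def2-SVP. This step's barrier reads 48.6 kcal/mol at B3LYP-D3(BJ)/def2-SVP and 47.1 kcal/mol at B3LYP-D3(BJ)/def2-TZVP, a move by -1.5 kcal/mol. Of its class 138 steps are computed alike: for them that move has a median of -1.3 kcal/mol, and eight of ten lie between -1.6 kcal/mol and -0.9 kcal/mol: this step lies inside that span. The barrier at B3LYP-D3(BJ)/def2-SVP with the class's median added came within 0.4 kcal/mol of the barrier at B3LYP-D3(BJ)/def2-TZVP in eight of ten or more of these steps: allow for as much on a next step of the class. On this step itself 48.6 kcal/mol with the median added gives 47.3 kcal/mol, 0.2 kcal/mol from the 47.1 kcal/mol at B3LYP-D3(BJ)/def2-TZVP: within that allowance; with nothing added the two barriers lie 1.5 kcal/mol apart; this step is itself among the 138 steps counted.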